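`C[N+:5](=[CH2:1])[CH-:4]/[CH:7]=[C:9](/c1ccc(Br)cc1)[CH3:2]`

Question: in the step below, which groups stand at the reacting atoms, which bonds are new on the product side, and which are gone?

C2 is a methyl carbon on C9, and C9 also bears the para-bromophenyl ring and a double bond to C7; C1 is a methylene end doubly bonded to N5, which also bears a methyl group and C4, as drawn in `C[N+:5](=[CH2:1])[CH-:4]/[CH:7]=[C:9](/c1ccc(Br)cc1)[CH3:2]>>C[N:5]([CH3:1])/[CH:4]=[CH:7]\[C:9](c1ccc(Br)cc1)=[CH2:2]`.

The step drawn here, read from left to right, is a [1,6] shift of hydrogen from a methyl group, cis to the dipole on the far carbon of the vinyl group, to the methylene end of a vinyl azomethine ylide, giving an N-methyl-1-aminodiene.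

On the left stands the ylide `[CH2:1]=[N+:5](C)[CH-:4]/[CH:7]=[C:9](\[CH3:2])c1ccc(Br)cc1`: N5 carries the formal positive charge and C4 the formal negative charge, and C4, with one hydrogen, is singly bonded to C7. On the right stands the diene `[CH2:2]=[C:9](/[CH:7]=[CH:4]\[N:5](C)[CH3:1])c1ccc(Br)cc1`: N5 carries two methyl groups and C4, and no atom bears a formal charge. The H2-C1 bond is new on the product side, and with it C1 becomes the second methyl group on N5. The H2-C2 bond is gone: H2 passes from C2 to C1, and C2 becomes a methylene end. C2-C9 rises to a double bond, C7-C4 rises to a double bond, C9-C7 drops to a single bond, and N5-C1 drops to a single bond.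

The geometries come from B3LYP-D3(BJ)/def2-SVP and stay the same at both levels; all energies are electronic energies in the gas phase; each reaction energy is taken between the reactant and the product, each at its lowest located minimum. At M06-2X/def2-TZVP this step's reaction energy is -21.2 kcal/mol; at ωB97M-V/def2-TZVP it is -23.8 kcal/mol; that is a shift of -2.6 kcal/mol. Within the class, over 127 counted steps, the median shift is -1.7 kcal/mol, with eight of ten between -2.6 kcal/mol and -1.0 kcal/mol; this step, one of those counted, lies at the lower end of that span. For a further step of this class, the estimate of the reaction energy at ωB97M-V/def2-TZVP is the value at M06-2X/def2-TZVP less 1.7 kcal/mol; 0.9 kcal/mol is the margin, as far as that span reaches from the median; that margin is on the change of level alone; a margin of more than half the median (0.9 kcal/mol on 1.7 kcal/mol) leaves the sign of the shift settled in eight cases of ten and its size open between -2.6 kcal/mol and -1.0 kcal/mol: what carries over is which way, not how far. For this step the rule yields -21.2 kcal/mol less 1.7 kcal/mol, that is -22.9 kcal/mol; the calculation at ωB97M-V/def2-TZVP has -23.8 kcal/mol; the difference, 0.9 kcal/mol, is inside the margin; taken over unchanged, the value at M06-2X/def2-TZVP would lie 2.6 kcal/mol from the one at ωB97M-V/def2-TZVP.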